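In the reactant `C[N+:4](C)([CH2:5][C:7](C1CC1)=[CH2:8])[O-:2]`, two methyl groups and the negatively charged oxygen O2 sit on the positively charged nitrogen N4, and a cyclopropyl group sits on the alkene carbon C7, next to the methylene carbon C5. The product side holds one molecule, `C[N:4](C)[O:2][CH2:8][C:7](C1CC1)=[CH2:5]`, an uncharged hydroxylamine ether whose oxygen O2 carries the allylic chain. The step drawn here, read from left to right, is a [2,3]-Meisenheimer rearrangement of an allylic amine oxide. The two sides are isomers, with the same atoms arranged differently. The reacting ends of the allylic chain, C5 and C8, are both methylene carbons and carry no substituent. C7 is the middle carbon of that chain, and the cyclopropyl group stands at this position, on neither of the carbons that exchange a bond to a heteroatom. On the product side the new bond C8-O2 forms, at the end of the chain that is the terminal alkene carbon in the reactant. The bond C5-N4 breaks, at the other end of the chain. Along the chain, C7-C5 rises to a double bond and C8-C7 drops to a single bond. C5 is the terminal alkene carbon of the product, and C8 is its oxygen-bearing methylene carbon.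

Both reaction energies are taken between the reactant and the product, each at its lowest located minimum, the reactant side's energy being taken off the product side's; the geometries, the harmonic frequencies and the energies all come from one level, B3LYP-D3(BJ)/def2-SVP in the gas phase; in this class one molecule becomes another. For this step the calculation gives a reaction energy of -15.9 kcal/mol in electronic energy and of -16.4 kcal/mol with zero-point energy: its correction is -0.5 kcal/mol. With the count of molecules unchanged no vibration is won from free motion or lost to it; each vibration holds zero-point energy even at absolute zero, and the correction comes from how stiff the vibrations are on either side. For the 17,607 computed steps of whatever class in which one molecule becomes another, the largest with 26 non-hydrogen atoms, the median of the corrections is 0.0 kcal/mol and four in five fall between -0.9 kcal/mol and +1.9 kcal/mol; so the rule by the count of molecules reads, for a step of no known class: its electronic reaction energy unchanged, with 1.9 kcal/mol as the margin. Among 91 counted steps of this class the median correction is -0.6 kcal/mol; -1.0 kcal/mol to -0.1 kcal/mol holds four in five; this step lies inside that range. The class's rule gives a further step's reaction energy with zero-point energy as its electronic reaction energy less 0.6 kcal/mol, and its margin is 0.5 kcal/mol (how far that range reaches from its median: at least four in five of the counted steps stay within that margin); the margins told here describe the correction's spread, not the reaction energy's accuracy; a class whose margin is over half of its median (0.5 kcal/mol on 0.6 kcal/mol) settles the correction's sign in four cases of five and leaves its size between -1.0 kcal/mol and -0.1 kcal/mol: the sign carries over, the amount does not. This step by the count of molecules: -15.9 kcal/mol unchanged, against -16.4 kcal/mol from the calculation, a gap of 0.5 kcal/mol, inside the count's margin of 1.9 kcal/mol. The class's rule yields -15.9 kcal/mol less 0.6 kcal/mol, that is -16.5 kcal/mol, and leaves 0.1 kcal/mol to the computed -16.4 kcal/mol: inside the class's margin of 0.5 kcal/mol; on this step the class's rule is the closer of the two.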